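A: Start with what is drawn. The reactant `C[C:5]1=[N:9][CH2:2][C:3]1=O` is a ring of four atoms. C5 carries a methyl group and is double-bonded to N9. N9 is tied to the methylene carbon C2. C2 is tied to C3, and C3 bears the carbonyl oxygen and closes the ring back to C5.

B: And the product?

A: `C[C:5]([N:9]=[CH2:2])=[C:3]=O`, an open chain. C2-C3 breaks. C5-C3 rises to a double bond, C5-N9 drops to a single bond, and C2-N9 rises to a double bond. The oxygen stays on C3 and the methyl group stays on C5.

B: One bond cut and three bonds changing order, with no atom brought in from outside. What do the reacting atoms look like at the saddle point?

A: There the reacting atoms form a ring of four atoms: C2, C3, C5 and N9.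

B: Then the open questions are energies. How high is the barrier, where does the open chain lie against the ring, and how does each number depend on the level chosen? Give me the convention before any value.

A: Here it is: the level is B3LYP-D3(BJ)/def2-SVP in the gas phase and the energies are given in electronic energy, unless something else is named; a barrier is counted from the minimum at the reactant end of the path. The saddle point and the minima on both sides were optimised there, and every other level is a single point on those geometries.

B: The barrier, then, level by level.

A: In the calculation, on the geometries optimised at B3LYP-D3(BJ)/def2-SVP, the saddle point's and those of the minima on both sides, the barrier in electronic energy above the minimum at the reactant end of the path in the gas phase comes to 29.9 kcal/mol at B3LYP-D3(BJ)/def2-SVP, 30.3 kcal/mol at B3LYP/def2-SVP and 34.2 kcal/mol at M06-2X/def2-TZVP.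

B: Take the dispersion term by itself. What does it do to this barrier?

A: For this step, at B3LYP-D3(BJ)/def2-SVP, in electronic energy, the D3(BJ) dispersion term moves the barrier, counted from the minimum at the reactant end of the path, by 0.3 kcal/mol, which counts as about the same.

B: And the third level against the geometry's own?

A: For this saddle point, going from B3LYP-D3(BJ)/def2-SVP to M06-2X/def2-TZVP//B3LYP-D3(BJ)/def2-SVP, in electronic energy in the gas phase, raises the barrier, counted from the minimum at the reactant end of the path, by 4.3 kcal/mol.

B: Now the other question, ring against open chain. Same order of levels, please.

A: The geometry's own level yields a reaction energy in electronic energy between the minima at the two ends of the path at B3LYP-D3(BJ)/def2-SVP in the gas phase that comes to 4.2 kcal/mol.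

B: With the dispersion term left out?

A: That single point has a reaction energy in electronic energy between the minima at the two ends of the path at B3LYP/def2-SVP//B3LYP-D3(BJ)/def2-SVP in the gas phase that comes to 4.4 kcal/mol.

B: And the remaining one?

A: The remaining single point has a reaction energy in electronic energy between the minima at the two ends of the path at M06-2X/def2-TZVP//B3LYP-D3(BJ)/def2-SVP in the gas phase that comes to 6.1 kcal/mol.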